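Let us put the two partners on the board and read them as drawn. The first is `[NH+:8](=[CH2:1])[CH2-:3]`. Its central nitrogen N8 carries a positive formal charge and the hydrogen H8. On one side N8 is drawn with a double bond to the methylene carbon C1, on the other side with a single bond to the methylene carbon C3, which carries the negative formal charge. The second partner is `[O+]#[C:7][NH-:9]`. Here the carbon C7 stands between an oxygen, drawn with a triple bond and a positive charge, and the nitrogen N9, which bears one hydrogen and the negative charge.

The product is `O=[C:7]([NH2:9])[CH2:1][N:8]=[CH2:3]`. Now we compare the two sides. C7 is joined to C1, so C7-C1 forms. The hydrogen H8 has left N8 and stands on N9, so N8-H8 breaks and N9-H8 forms. In the product C1 is a methylene group between the amide carbon and N8. The drawn double bond of N8 now goes to C3, and the drawn triple bond between C7 and the oxygen drops to a double bond. The reacting atoms C1, N8, H8, N9 and C7 make a ring of five atoms at the transition state.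

That leaves us with questions. Where on the path does the transition state lie? How high is it? Does the hydrogen travel while the carbon-carbon bond closes, or is there an order between them?

Two conventions, so that we all read the numbers alike: charges are IAO charges and bond orders are Wiberg bond orders in the IAO basis. And unless something else is named, an energy here is an electronic energy at B3LYP-D3(BJ)/def2-SVP in the gas phase, and a barrier is counted from the complex of the two partners.

We start at the reactant end and look at how the two carbons stand to each other and where H8 sits. The calculation gives that at 1% of the stretch of the path in which the bonds change the electronic energy at B3LYP-D3(BJ)/def2-SVP in the gas phase is 6.4 kcal/mol above the complex of the two partners, with N9-H8 at 2.08 Å (bond order 0.05), C7-C1 at 2.45 Å (0.14), N8-H8 at 1.03 Å (0.82).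

As for the saddle point itself, the transition state lies at 14% of the stretch of the path in which the bonds change. For its height the calculation gives a barrier of 7.0 kcal/mol in electronic energy above the complex of the two partners at B3LYP-D3(BJ)/def2-SVP in the gas phase. On the same geometries it gives a barrier of 8.6 kcal/mol in electronic energy above the complex of the two partners at ωB97M-V/def2-TZVP//B3LYP-D3(BJ)/def2-SVP in the gas phase.

Now the question of sequence. We have one bond between heavy atoms and one hydrogen that changes hands. According to the calculation, along the path N9-H8 lags behind C7-C1. For the two bonds to the hydrogen, along the path N8-H8 and N9-H8 change together.

What remains is the product end of the path. There we look at the same three distances again, and ask on which nitrogen H8 now sits and what the energy is. The calculation gives that at 98% of the stretch of the path in which the bonds change the electronic energy at B3LYP-D3(BJ)/def2-SVP in the gas phase is -36.3 kcal/mol above the complex of the two partners, with N9-H8 at 1.04 Å (bond order 0.82), C7-C1 at 1.56 Å (0.91), N8-H8 at 1.80 Å (0.09).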